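Which bonds have to be made and which broken in `c1ccc(-c2cc[c:6]([N:1]=[N+:9]=[N-:4])[n:5]c2)cc1>>c1ccc(-c2cc[c:6]3[n:1][n:9][n:4][n:5]3c2)cc1`? One bond has to be made, N5-N4, between the ring nitrogen of the pyridine and the terminal nitrogen of the azide group. No drawn connection between atoms has to be broken outright; C6-N1 and N9-N4 remain as connections on both sides of the arrow. The step drawn here, read from left to right, is an azide-tetrazole ring closure.

A name settles nothing, so the drawing has to be checked. N5 and C6 are neighbours in the six-membered ring, and C6 carries the azide group through N1, so a bond from N4 to N5 closes a ring. The drawn product has a five-membered ring fused to the six-membered one. Its atoms are C6, N1, N9, N4 and N5. In the azide chain, N9 bears the positive formal charge and N4 the negative one, whereas the drawn product carries no formal charges. The phenyl group is bonded to another carbon of the pyridine ring and bears no label.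

To say anything about the two connections that remain, a definition is needed: the bond orders are of Wiberg's kind, in the IAO basis. By these computed orders, C6-N1 goes up and N9-N4 goes down.

That gives the list of bonds and leaves what has to be found out. How high is the barrier? Where on the path does the transition state lie? How many stages does the path have? What separates N5 from N4 at each point worth looking at? A height means something only with its convention stated. Barriers are counted from the minimum at the reactant end of the path; unless something else is named they are given in electronic energy, in the gas phase, at B3LYP-D3(BJ)/def2-SVP.

The pair to watch is N5 and N4, the two atoms that have to become bonded. Their distance and their bond order are what to read near the start of the stretch. At 4% of the stretch of the path in which the bonds change the electronic energy at B3LYP-D3(BJ)/def2-SVP in the gas phase is 14.7 kcal/mol above the minimum at the reactant end of the path, with N5-N4 at 2.43 Å (bond order 0.10).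

Now the top of the path. What does the passage cost? The climb comes out as a 20.6 kcal/mol barrier in electronic energy above the minimum at the reactant end of the path at B3LYP-D3(BJ)/def2-SVP in the gas phase, beside a 20.1 kcal/mol barrier in electronic energy above the minimum at the reactant end of the path at ωB97M-V/def2-TZVP//B3LYP-D3(BJ)/def2-SVP in the gas phase.

Where does that top stand, and how is its position to be judged? The transition state lies at 48% of the stretch of the path in which the bonds change. Judged by how far the bond changes have come, the transition state is early.

A position needs a structure to go with it, so the same pair of atoms has to be inspected at the top. At 48% of the stretch of the path in which the bonds change the electronic energy at B3LYP-D3(BJ)/def2-SVP in the gas phase is 20.6 kcal/mol above the minimum at the reactant end of the path, with N5-N4 at 1.98 Å (bond order 0.45).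

At what point of the stretch does the new bond reach its midpoint? N5-N4 is half changed at 60% of the stretch of the path in which the bonds change.

Is there a resting place anywhere along the way, or how many stages must be counted? The path has a single stage.

One more look at N5 and N4 is needed, at a point beyond the top. At 96% of the stretch of the path in which the bonds change the electronic energy at B3LYP-D3(BJ)/def2-SVP in the gas phase is 7.0 kcal/mol above the minimum at the reactant end of the path, with N5-N4 at 1.45 Å (bond order 1.08). At 96% of that stretch the path is not yet at its end: the energy there lies 5.5 kcal/mol above the minimum at the product end of the path. The step as a whole carries a 1.5 kcal/mol reaction energy in electronic energy between the minima at the two ends of the path at B3LYP-D3(BJ)/def2-SVP in the gas phase. B3LYP-D3(BJ)/def2-SVP puts this step's reaction energy too high: on the same geometries ωB97M-V/def2-TZVP gives -4.4 kcal/mol. In electronic energy the step is therefore downhill, not uphill.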